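The forecaster thought first of a three-atom unit adding across a triple bond. It reasoned that two new bonds would close a ring while each triple bond gave up part of its multiple character. With nothing breaking outright, the step was expected to release a great deal of energy.

What would that mean for the saddle point? The forecaster reasoned that a step so rich in released energy should have an early transition state. It thought that the ester group and the trifluoromethyl group would both pull electron density out of the alkyne, and that this should make the alkyne a willing partner. The bromine was expected to keep the other partner reactive. The forecaster concluded that the barrier should be low for a meeting of two molecules.

How long would the new bonds be at that point? The forecaster expected the carbon-carbon contact to be the closer of the two, since it pictured that bond as carrying the motion. The carbon-oxygen contact was expected to be somewhat longer.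

Now the structures themselves. The whole step is `Br[C:2]#[N+:7][O-:1].COC(=O)[C:8]#[C:3]C(F)(F)F>>COC(=O)[c:8]1[o:1][n:7][c:2](Br)[c:3]1C(F)(F)F`. To name the two molecules: partner A is `[O-:1][N+:7]#[C:2]Br`, which bears O1, C2 and N7, and partner B is `COC(=O)[C:8]#[C:3]C(F)(F)F`, which bears C3 and C8. In partner A the bromine stands on C2, and the chain runs from C2 through N7 to O1. In partner B the trifluoromethyl group stands on C3 and the ester group on C8. C2-C3 forms and O1-C8 forms, and the product `COC(=O)c1onc(Br)c1C(F)(F)F` is a ring of five atoms as drawn.

Where do the two contacts stand at the saddle point? The optimised structure has C2-C3 measuring 2.27 Å at the transition state. On this carbon-carbon distance, the forecast of 2.20 Å for C2-C3 came out 0.07 Å too short, which counts as a hit. The same geometry shows O1-C8 measuring 2.34 Å. The forecast of 2.40 Å for O1-C8 came out 0.06 Å too long, which counts as a hit. At the far end of the path the ring has C2-C3 measuring 1.43 Å at the product end of the path and O1-C8 measuring 1.34 Å.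

How far have the bonds come in terms of bond order? A word on the scheme belongs here: charges are IAO charges and bond orders are Wiberg bond orders in the IAO basis, at B3LYP-D3(BJ)/def2-SVP. By that count, C2-C3 has made 20% of its change in bond order at the transition state, and O1-C8 has made 15% of its change in bond order. Across the pair, the two forming bonds have made 17% of their change in bond order on average. As to the position of the saddle point, the blind forecast that the transition state would be early holds: the transition state is early.

What does it cost to bring the partners into this shape? The convention for energies is this: unless something else is named, an energy here is an electronic energy at ωB97M-V/def2-TZVP on geometries from B3LYP-D3(BJ)/def2-SVP in the gas phase, and a barrier is counted from the separated molecules. In the calculation, the 12.0 kcal/mol of electronic energy to distort partner A, the 6.6 kcal/mol of electronic energy to distort partner B and the electronic interaction energy of -14.7 kcal/mol between them add up to the barrier of 3.9 kcal/mol in electronic energy above the separated molecules at B3LYP-D3(BJ)/def2-SVP in the gas phase.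

How much energy is set free overall? Between the two sides the calculation finds a -93.9 kcal/mol reaction energy in electronic energy between the separate, relaxed molecules of the two sides at ωB97M-V/def2-TZVP//B3LYP-D3(BJ)/def2-SVP in the gas phase.

How high is the climb at the level of the convention? The computed answer is an 8.2 kcal/mol barrier in electronic energy above the separated molecules at ωB97M-V/def2-TZVP//B3LYP-D3(BJ)/def2-SVP in the gas phase. Set against that number, the blind forecast of 12.0 kcal/mol for the barrier in electronic energy above the separated molecules at ωB97M-V/def2-TZVP//B3LYP-D3(BJ)/def2-SVP in the gas phase came out 3.8 kcal/mol too high.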